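The question: for `c1ccc(cc1)-c1c2c(n(Cc3ccccc3)nc2N)[n:6]nc1-c1ccccc1.[Br:7][CH2:9]C=C>>c1ccc(-c2c(c3c(nn(Cc4ccccc4)c3[n+:6](n2)[CH2:9]C=C)N)-c2ccccc2)cc1.[Br-:7]`, what is the barrier, and how long are N6-C9 and C9-Br7 at the transition state?

The forecaster reasoned that two neutral molecules would become a cation and an anion, and that this separation of charge would call for considerable charge transfer at the transition state. Several features should ease the reaction. The allylic double bond should make the allyl bromide more reactive than a simple alkyl bromide, and bromide should be a good leaving group. The forecaster argued that the fused pyrazole and its amino group would push density into the ring, and that the large heterocycle could spread the developing positive charge. The ring-fusion carbon next to N6 should make the approach somewhat harder, but the small primary allylic carbon should offset that. The forecaster assumed a simple pyridine with methyl bromide as its reference, and it reasoned that allylic activation, the electron-rich ring and attraction between the large partners would bring the barrier down from that reference. For the geometry, the forecaster expected N6-C9 to be fairly short but clearly unformed, and it expected C9-Br7 to be strongly stretched.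

The step is a displacement of halide from an alkyl halide by the ring nitrogen of a pyridine-type ring. In the reactants C9 carries Br7 and N6 is a ring nitrogen beside a second ring nitrogen; in the products N6 carries the allyl group and a formal positive charge, and Br7 is a bromide ion. So N6-C9 forms and C9-Br7 breaks.

A neural network potential named OrbMol v2 supplied both geometries and energies. Gas-phase electronic energy is meant, counted from the separated molecules, except where stated. The computation finds a 22.1 kcal/mol barrier. The blind forecast of 20.0 kcal/mol for the barrier ended up 2.1 kcal/mol too low. One initial conformer underlies the barrier.

Next the geometry of the saddle point, where the three reacting atoms show an angle N6-C9-Br7 of 169° in the transition structure. Charges and Wiberg bond orders are those of GFN2-xTB. The two changing bonds carry a bond order of 0.39 for N6-C9 at the saddle and a bond order of 0.40 for C9-Br7.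

The breaking bond comes next, and the computed structures give C9-Br7 at 1.96 Å at the reactant end of the path and a C9-Br7 distance of 2.58 Å at the transition state. The forecast of 2.50 Å for C9-Br7 came out 0.08 Å too short. The forming bond remains, with N6-C9 at 1.48 Å in the path's last minimum and an N6-C9 distance of 1.93 Å in the transition state. The guess of 2.03 Å for N6-C9 came out 0.10 Å too long. The potential mimics ωB97M-V with def2-TZVPD.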